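`[CH:1]#[N+:7][CH2-:2].O=C1OC[CH:5]=[CH:9]1>>O=C1OC[C@H:5]2[CH:1]=[N:7][CH2:2][C@@H:9]12`

`C[C:1]#[N+:7][CH2-:2].O=C1OC[CH:5]=[CH:9]1>>C[C:1]1=[N:7][CH2:2][C@@H:9]2C(=O)OC[C@H:5]12`

The two reactions shown share their class: either one, taken from left to right as drawn, is a 1,3-dipolar cycloaddition of a nitrile ylide to an alkene.

Same in the hydrogen member and the methyl member: the alkene on the left-hand side, a five-membered ring holding one ring oxygen and a carbonyl group. C9 of its double bond is attached to the carbonyl carbon, C5 to the ring methylene. Also the same: the three-atom chain of the ylide, with C1 triple-bonded to N7 and N7 joined to C2, a formal plus charge on N7 and a formal minus charge on the methylene carbon C2. The right-hand side of each member is one molecule with two rings: a second five-membered ring is fused to the first. In both members two bonds form, C1-C5 and C2-C9. C5-C9 drops to a single bond. The new ring runs C1, N7, C2, C9, C5. The triple bond of the ylide stands as a carbon-nitrogen double bond in the product, and the formal charges are gone. The one group that is changed sits on C1: a hydrogen atom in the hydrogen member, a methyl group in the methyl member. It stands directly on an atom whose bonds change, on both sides: on the left-hand side on the ylide carbon at the end opposite C2, on the right-hand side on the ring carbon bonded to C5.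

A reaction energy is, for both members, the difference between the separate, relaxed molecules of the two sides, left-hand side subtracted from right-hand side; lower means further towards the negative; at 1.0 kcal/mol or less apart, two reaction energies are too close to call; at neither level is a structure relaxed again: reactants and products stand as optimised at B3LYP-D3(BJ)/def2-SVP; gas phase and electronic energy are common to the four reaction energies.

At B3LYP/def2-SVP, -62.2 kcal/mol is computed as the reaction energy of the hydrogen member, -62.6 kcal/mol as that of the methyl member: a difference of 0.4 kcal/mol, too close to call.

For the reaction energy at B3LYP-D3(BJ)/def2-SVP the calculation returns -68.3 kcal/mol for the hydrogen member and -70.0 kcal/mol for the methyl member, so that the methyl member lies 1.7 kcal/mol lower.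

The difference, the methyl member's reaction energy less the hydrogen member's, is what a formal exchange would cost or give: the methyl member's reaction forwards together with the hydrogen member's backwards.

The shifts from B3LYP/def2-SVP to B3LYP-D3(BJ)/def2-SVP are -6.1 kcal/mol (the hydrogen member) and -7.4 kcal/mol (the methyl member); that takes the difference from -0.4 kcal/mol to -1.7 kcal/mol: a change of 1.3 kcal/mol.

In this class, where 328 pairs of 315 reactions are counted, signs aside, the median is 7.4 kcal/mol for a reaction energy's shift and 0.7 kcal/mol for a difference's change, and 1.3 kcal/mol bounds the change in eight pairs out of ten; a lower member can be named at B3LYP/def2-SVP in 192 pairs: at B3LYP-D3(BJ)/def2-SVP the same member is lower in 170, the other in 2, and the call is too close in 20; the pairs counted for the class include this pair.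

Given a further pair from this class, take the difference at B3LYP-D3(BJ)/def2-SVP to be its value at B3LYP/def2-SVP: within 1.3 kcal/mol of that value eight times out of ten; the lower member stays the lower in 170 of 192 pairs that can be ranked; for a single reaction energy the median shift is 7.4 kcal/mol: at least twice a difference's 0.7 kcal/mol; the counts compare one setting with the other and give no verdict on either level.

Held against that rule, this pair's difference changes by 1.3 kcal/mol, within the rule's 1.3 kcal/mol; and a ranking is possible at B3LYP-D3(BJ)/def2-SVP (the methyl member lower) but not at B3LYP/def2-SVP.

How often such an estimate holds was counted on some computed cases of the class; for further cases it may hold less often.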